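`C[C:9]([CH:3]=[CH2:8])=[CH2:4].O=C1C=C(F)C(=O)[CH:5]=[CH:6]1`

Student: If a paper quotes one barrier for this cycloaddition, how high is that barrier at other levels of theory?

Tutor: Start with the ring of six reacting atoms at the saddle point: C8, C3, C9 and C4 from `C[C:9]([CH:3]=[CH2:8])=[CH2:4]`, and C5 and C6 from `O=C1C=C(F)C(=O)[CH:5]=[CH:6]1`. Read the drawn structures. C8 and C4 are the two methylene ends of the four-carbon chain, and C9 carries the methyl group. C5 and C6 are the two ring carbons that bear hydrogen on the side of the ring away from the fluorine. Two bonds form: C8-C6 is a new bond, and C4-C5 is a new bond. C3-C9 rises to a double bond. C8-C3 drops to a single bond, C9-C4 drops to a single bond, and C6-C5 drops to a single bond. The product is `C[C:9]1=[CH:3][CH2:8][C@H:6]2C(=O)C=C(F)C(=O)[C@H:5]2[CH2:4]1`, in which a new six-membered carbon ring shares the C5-C6 edge with the old one. The approach studied here is the exo one.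

The saddle point and the minima on both sides were optimised at B3LYP-D3(BJ)/def2-SVP; every other level is a single point on those geometries. Two questions stand open. What does each level give for the climb? And what does each give for the energy of the whole reaction?

A convention comes before any number: unless something else is named, an energy here is an electronic energy at B3LYP-D3(BJ)/def2-SVP in the gas phase, and a barrier is counted from the separated molecules.

Now the climb, level by level: on the geometries optimised at B3LYP-D3(BJ)/def2-SVP, the saddle point's and those of the minima on both sides, the barrier in electronic energy above the separated molecules in the gas phase comes to 9.3 kcal/mol at B3LYP-D3(BJ)/def2-SVP, 12.5 kcal/mol at B3LYP-D3(BJ)/def2-TZVP, 7.2 kcal/mol at PBE0-D3(BJ)/def2-SVP, 16.0 kcal/mol at ωB97M-V/def2-TZVP, 13.5 kcal/mol at ωB97X-D/def2-SVP and 16.8 kcal/mol at ωB97X-D/def2-TZVP.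

Next, the reaction energies. The geometry's own level yields a -44.6 kcal/mol reaction energy in electronic energy between the separate, relaxed molecules of the two sides at B3LYP-D3(BJ)/def2-SVP in the gas phase. Then comes a -36.4 kcal/mol reaction energy in electronic energy between the separate, relaxed molecules of the two sides at B3LYP-D3(BJ)/def2-TZVP//B3LYP-D3(BJ)/def2-SVP in the gas phase. After it stands a -55.6 kcal/mol reaction energy in electronic energy between the separate, relaxed molecules of the two sides at PBE0-D3(BJ)/def2-SVP//B3LYP-D3(BJ)/def2-SVP in the gas phase. Another single point has a -45.9 kcal/mol reaction energy in electronic energy between the separate, relaxed molecules of the two sides at ωB97M-V/def2-TZVP//B3LYP-D3(BJ)/def2-SVP in the gas phase. The remaining two are a -53.6 kcal/mol reaction energy in electronic energy between the separate, relaxed molecules of the two sides at ωB97X-D/def2-SVP//B3LYP-D3(BJ)/def2-SVP in the gas phase and a -45.4 kcal/mol reaction energy in electronic energy between the separate, relaxed molecules of the two sides at ωB97X-D/def2-TZVP//B3LYP-D3(BJ)/def2-SVP in the gas phase.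

Finally, set each barrier against that of the geometry's own level, in the same order. In electronic energy in the gas phase, the change from B3LYP-D3(BJ)/def2-SVP to B3LYP-D3(BJ)/def2-TZVP//B3LYP-D3(BJ)/def2-SVP raises the barrier, counted from the separated molecules, by 3.2 kcal/mol. In electronic energy in the gas phase, the change from B3LYP-D3(BJ)/def2-SVP to PBE0-D3(BJ)/def2-SVP//B3LYP-D3(BJ)/def2-SVP lowers the barrier, counted from the separated molecules, by 2.0 kcal/mol. In electronic energy in the gas phase, the change from B3LYP-D3(BJ)/def2-SVP to ωB97M-V/def2-TZVP//B3LYP-D3(BJ)/def2-SVP raises the barrier, counted from the separated molecules, by 6.7 kcal/mol. In electronic energy in the gas phase, the change from B3LYP-D3(BJ)/def2-SVP to ωB97X-D/def2-SVP//B3LYP-D3(BJ)/def2-SVP raises the barrier, counted from the separated molecules, by 4.2 kcal/mol. In electronic energy in the gas phase, the change from B3LYP-D3(BJ)/def2-SVP to ωB97X-D/def2-TZVP//B3LYP-D3(BJ)/def2-SVP raises the barrier, counted from the separated molecules, by 7.6 kcal/mol.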